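`N#CC[N:5]=[N+:2]=[N-:7].C[C:3](C)=[CH:1]C1CCC1`

Two new bonds have to be made, N5-C1 and N7-C3, in the step `N#CC[N:5]=[N+:2]=[N-:7].C[C:3](C)=[CH:1]C1CCC1>>C[C:3]1(C)[N:7]=[N:2][N:5](CC#N)[C@H:1]1C1CCC1`. No bond is drawn as broken outright. In the drawing, C1-C3 drops to a single bond and N5-N2 drops to a single bond. The step drawn here, read from left to right, is a 1,3-dipolar cycloaddition of an azide to an alkene.

The structures fix who meets whom. C3 carries two methyl groups, while C1 carries one hydrogen and the cyclobutane ring. N5 is the azide nitrogen bonded to the methylene of the cyanomethyl chain, N2 is the middle nitrogen with the formal positive charge, and N7 is the terminal nitrogen with the formal negative charge. In the ring drawn on the right, N5 is bonded to C1 and N7 to C3. At the saddle point the reacting atoms form a ring of five atoms.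

That saddle point and the minima on both sides were optimised at B3LYP-D3(BJ)/def2-SVP, and every other level named below is a single point on those geometries. How far does the barrier to this step differ from level to level, and what does each level give for it? The setting, unless another is named: electronic energy, B3LYP-D3(BJ)/def2-SVP, the gas phase, with a barrier measured from the separated molecules.

Begin with the basis set alone: going from B3LYP-D3(BJ)/def2-SVP to B3LYP-D3(BJ)/6-31G(d)//B3LYP-D3(BJ)/def2-SVP, in electronic energy in the gas phase, lowers the barrier, counted from the separated molecules, by 1.3 kcal/mol. The next level keeps that basis set and carries another functional: going from B3LYP-D3(BJ)/def2-SVP to M06-2X/6-31G(d)//B3LYP-D3(BJ)/def2-SVP, in electronic energy in the gas phase, raises the barrier, counted from the separated molecules, by 4.1 kcal/mol. Keeping that functional, the level after it has another basis set: going from B3LYP-D3(BJ)/def2-SVP to M06-2X/def2-TZVP//B3LYP-D3(BJ)/def2-SVP, in electronic energy in the gas phase, raises the barrier, counted from the separated molecules, by 9.4 kcal/mol. Two other functionals come with this basis set. For the first of them, going from B3LYP-D3(BJ)/def2-SVP to PBE0-D3(BJ)/def2-TZVP//B3LYP-D3(BJ)/def2-SVP, in electronic energy in the gas phase, raises the barrier, counted from the separated molecules, by 4.3 kcal/mol. For the second, going from B3LYP-D3(BJ)/def2-SVP to ωB97M-V/def2-TZVP//B3LYP-D3(BJ)/def2-SVP, in electronic energy in the gas phase, raises the barrier, counted from the separated molecules, by 6.6 kcal/mol.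

Now the barriers themselves, in the same order of levels, with the geometry's own level at the head. On the geometries optimised at B3LYP-D3(BJ)/def2-SVP, the saddle point's and those of the minima on both sides, the barrier in electronic energy above the separated molecules in the gas phase comes to 10.6 kcal/mol at B3LYP-D3(BJ)/def2-SVP, 9.3 kcal/mol at B3LYP-D3(BJ)/6-31G(d), 14.7 kcal/mol at M06-2X/6-31G(d), 20.0 kcal/mol at M06-2X/def2-TZVP, 14.9 kcal/mol at PBE0-D3(BJ)/def2-TZVP and 17.2 kcal/mol at ωB97M-V/def2-TZVP.

What separates the two sides of the step, the azide `N#CCN=[N+]=[N-]` and the alkene `CC(C)=CC1CCC1` on the left and the ring `CC1(C)N=NN(CC#N)[C@H]1C1CCC1` on the right? The step carries a reaction energy of -32.7 kcal/mol in electronic energy between the separate, relaxed molecules of the two sides at B3LYP-D3(BJ)/def2-SVP in the gas phase. With the basis set changed comes a reaction energy of -33.9 kcal/mol in electronic energy between the separate, relaxed molecules of the two sides at B3LYP-D3(BJ)/6-31G(d)//B3LYP-D3(BJ)/def2-SVP in the gas phase. The next functional brings a reaction energy of -40.7 kcal/mol in electronic energy between the separate, relaxed molecules of the two sides at M06-2X/6-31G(d)//B3LYP-D3(BJ)/def2-SVP in the gas phase. Its second basis set brings a reaction energy of -32.9 kcal/mol in electronic energy between the separate, relaxed molecules of the two sides at M06-2X/def2-TZVP//B3LYP-D3(BJ)/def2-SVP in the gas phase. The last two levels in the sequence give a reaction energy of -34.1 kcal/mol in electronic energy between the separate, relaxed molecules of the two sides at PBE0-D3(BJ)/def2-TZVP//B3LYP-D3(BJ)/def2-SVP in the gas phase and a reaction energy of -36.4 kcal/mol in electronic energy between the separate, relaxed molecules of the two sides at ωB97M-V/def2-TZVP//B3LYP-D3(BJ)/def2-SVP in the gas phase.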